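`COC(=O)[C:4]#[N+:5][N-:6]C.C1[CH:1]=[CH:8]1`

Five atoms make up the ring in which the bonds change: C4, N5 and N6 of `C[N-:6][N+:5]#[C:4]C(=O)OC`, and C1 and C8 of `[CH:8]1=[CH:1]C1`. C4 bears the ester group and N6 a methyl group; C1 and C8 are the doubly bonded carbons of a three-membered ring. Two new bonds, C4-C1 and N6-C8, appear in the product `COC(=O)[C:4]1=[N:5][N:6](C)[C@@H:8]2C[C@H:1]12`. C4-N5, drawn triple, drops to a double bond, and C1-C8 drops to a single bond.

How high is the saddle point of this step? And what has to be named before such a number means anything? The convention comes before any value: energies are given in electronic energy at ωB97M-V/def2-TZVP//B3LYP-D3(BJ)/def2-SVP in the gas phase, unless something else is named, and a barrier is counted from the separated molecules. On those terms the climb comes out as a barrier of 2.8 kcal/mol in electronic energy above the separated molecules at ωB97M-V/def2-TZVP//B3LYP-D3(BJ)/def2-SVP in the gas phase.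

Is that already the barrier? The kind of energy has to be settled next. Zero-point energy is the vibrational energy that a molecule keeps even in its ground vibrational state. Once it is counted, the calculation has a barrier of 3.7 kcal/mol in electronic energy with zero-point energy above the separated molecules at ωB97M-V/def2-TZVP//B3LYP-D3(BJ)/def2-SVP in the gas phase. What does the thermal correction do? The enthalpy version is a barrier of 3.2 kcal/mol in enthalpy above the separated molecules at ωB97M-V/def2-TZVP//B3LYP-D3(BJ)/def2-SVP in the gas phase. What about the free energy? The harmonic treatment yields a barrier of 15.4 kcal/mol in free energy (harmonic, 1 atm) above the separated molecules at ωB97M-V/def2-TZVP//B3LYP-D3(BJ)/def2-SVP in the gas phase. As for the step between the two ends of this series, going from electronic energy to free energy (harmonic, 1 atm) at B3LYP-D3(BJ)/def2-SVP in the gas phase raises the barrier, counted from the separated molecules, by 12.6 kcal/mol. Does the handling of the low modes matter? With them treated separately, the same saddle point stands at a barrier of 15.6 kcal/mol in free energy (low modes after Grimme, 1 atm) above the separated molecules at ωB97M-V/def2-TZVP//B3LYP-D3(BJ)/def2-SVP in the gas phase. Which standard state is meant? At the other one, the result is a barrier of 13.7 kcal/mol in free energy (low modes after Grimme, 1 M) above the separated molecules at ωB97M-V/def2-TZVP//B3LYP-D3(BJ)/def2-SVP in the gas phase.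

Now the geometries stay fixed and the level is exchanged. What does each one give? Side by side, the barrier in electronic energy above the separated molecules in the gas phase, always with the saddle point and the minima on both sides as optimised at B3LYP-D3(BJ)/def2-SVP, comes to -1.3 kcal/mol at B3LYP-D3(BJ)/def2-SVP, 1.3 kcal/mol at M06-2X/6-31G(d), -1.4 kcal/mol at PBE0-D3(BJ)/def2-SVP, 1.0 kcal/mol at PBE0-D3(BJ)/def2-TZVP and 2.8 kcal/mol at ωB97M-V/def2-TZVP. Against the level of the geometry itself, in electronic energy in the gas phase, the change from B3LYP-D3(BJ)/def2-SVP to M06-2X/6-31G(d)//B3LYP-D3(BJ)/def2-SVP raises the barrier, counted from the separated molecules, by 2.6 kcal/mol. With another functional in the same basis, in electronic energy in the gas phase, the change from B3LYP-D3(BJ)/def2-SVP to PBE0-D3(BJ)/def2-SVP//B3LYP-D3(BJ)/def2-SVP moves the barrier, counted from the separated molecules, by 0.1 kcal/mol, which counts as about the same. In the triple-zeta basis, in electronic energy in the gas phase, the change from B3LYP-D3(BJ)/def2-SVP to PBE0-D3(BJ)/def2-TZVP//B3LYP-D3(BJ)/def2-SVP raises the barrier, counted from the separated molecules, by 2.3 kcal/mol.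

What is left to ask is the medium. For the one solvent, going from the gas phase to a conductor-like polarizable continuum model of toluene at B3LYP-D3(BJ)/def2-SVP, in electronic energy, moves the barrier, counted from the separated molecules, by 0.8 kcal/mol, which counts as about the same, while going from the gas phase to the SMD (solvation model based on density) continuum model of toluene at B3LYP-D3(BJ)/def2-SVP, in electronic energy, raises the barrier, counted from the separated molecules, by 1.2 kcal/mol. For the other solvent, going from the gas phase to a conductor-like polarizable continuum model of acetonitrile at B3LYP-D3(BJ)/def2-SVP, in electronic energy, raises the barrier, counted from the separated molecules, by 1.4 kcal/mol, and going from the gas phase to the SMD (solvation model based on density) continuum model of acetonitrile at B3LYP-D3(BJ)/def2-SVP, in electronic energy, raises the barrier, counted from the separated molecules, by 1.5 kcal/mol.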